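The groups around the reacting atoms can be read off the drawing, `CCC[C@@H:3]([CH2:7]C)[N+:5](C)(C)[O-:8]>>CCC/[CH:3]=[CH:7]/C.C[N:5](C)[OH:8]`. C3 carries a propyl chain, one hydrogen and the nitrogen N5. N5 in turn bears two methyl groups and the oxygen O8, with a formal positive charge on N5 and a formal negative charge on O8. The neighbouring carbon C7 carries a methyl group and two hydrogens, one of them H7. Along the drawn bonds, O8 is joined to H7 through N5, C3 and C7.

The step drawn here, read from left to right, is a Cope elimination.

As drawn, H7-O8 forms, H7-C7 and C3-N5 break, and C7-C3 rises to a double bond. The saddle point and the minima on both sides were optimised at B3LYP-D3(BJ)/def2-SVP in the gas phase, and every other level in this discussion is a single point on those structures. How high is the barrier at the level of the optimisation? What does each single point give for the same saddle point? On which side of zero does the reaction energy lie, level by level? And how far does each barrier differ from the one at the level of the optimisation?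

For what follows, unless something else is named, an energy here is an electronic energy at B3LYP-D3(BJ)/def2-SVP in the gas phase and a barrier is counted from the reactant at its lowest located minimum. The starting value for this step is a 16.2 kcal/mol barrier at B3LYP-D3(BJ)/def2-SVP in the gas phase, in electronic energy, above the reactant at its lowest located minimum. The single points begin on a basis set that two levels share, with the dispersion term absent: there the step has an 18.7 kcal/mol barrier at B3LYP/6-31G(d)//B3LYP-D3(BJ)/def2-SVP in the gas phase, in electronic energy, above the reactant at its lowest located minimum. With the dispersion term present on that basis set, the calculation returns a 19.9 kcal/mol barrier at B3LYP-D3(BJ)/6-31G(d)//B3LYP-D3(BJ)/def2-SVP in the gas phase, in electronic energy, above the reactant at its lowest located minimum. Keeping that term and turning to another basis set from the family used for the optimisation, the step shows a 19.3 kcal/mol barrier at B3LYP-D3(BJ)/def2-TZVP//B3LYP-D3(BJ)/def2-SVP in the gas phase, in electronic energy, above the reactant at its lowest located minimum. Two other functionals close the series. One of them, on the shared basis set, yields a 26.8 kcal/mol barrier at M06-2X/6-31G(d)//B3LYP-D3(BJ)/def2-SVP in the gas phase, in electronic energy, above the reactant at its lowest located minimum. The other, on the basis set of the optimisation, yields a 21.0 kcal/mol barrier at ωB97X-D/def2-SVP//B3LYP-D3(BJ)/def2-SVP in the gas phase, in electronic energy, above the reactant at its lowest located minimum.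

Now the reaction energies, in the same order of levels. The level of the optimisation assigns a reaction energy of 2.0 kcal/mol at B3LYP-D3(BJ)/def2-SVP in the gas phase, in electronic energy, between the separate, relaxed molecules of the two sides. The pair on the shared basis set has a reaction energy of -3.1 kcal/mol at B3LYP/6-31G(d)//B3LYP-D3(BJ)/def2-SVP in the gas phase, in electronic energy, between the separate, relaxed molecules of the two sides and a reaction energy of 5.4 kcal/mol at B3LYP-D3(BJ)/6-31G(d)//B3LYP-D3(BJ)/def2-SVP in the gas phase, in electronic energy, between the separate, relaxed molecules of the two sides. The next single point gives a reaction energy of -0.1 kcal/mol at B3LYP-D3(BJ)/def2-TZVP//B3LYP-D3(BJ)/def2-SVP in the gas phase, in electronic energy, between the separate, relaxed molecules of the two sides. The two other functionals close with a reaction energy of 7.6 kcal/mol at M06-2X/6-31G(d)//B3LYP-D3(BJ)/def2-SVP in the gas phase, in electronic energy, between the separate, relaxed molecules of the two sides and a reaction energy of 3.9 kcal/mol at ωB97X-D/def2-SVP//B3LYP-D3(BJ)/def2-SVP in the gas phase, in electronic energy, between the separate, relaxed molecules of the two sides.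

Each single point can now be set against the level of the optimisation. Take the shared basis set, where in electronic energy in the gas phase, the change from B3LYP-D3(BJ)/def2-SVP to B3LYP/6-31G(d)//B3LYP-D3(BJ)/def2-SVP raises the barrier, counted from the reactant at its lowest located minimum, by 2.5 kcal/mol. With the dispersion term present on that basis set, in electronic energy in the gas phase, the change from B3LYP-D3(BJ)/def2-SVP to B3LYP-D3(BJ)/6-31G(d)//B3LYP-D3(BJ)/def2-SVP raises the barrier, counted from the reactant at its lowest located minimum, by 3.7 kcal/mol. For the other basis set of the family, in electronic energy in the gas phase, the change from B3LYP-D3(BJ)/def2-SVP to B3LYP-D3(BJ)/def2-TZVP//B3LYP-D3(BJ)/def2-SVP raises the barrier, counted from the reactant at its lowest located minimum, by 3.1 kcal/mol. Of the two other functionals, the one on the shared basis set comes next, and here in electronic energy in the gas phase, the change from B3LYP-D3(BJ)/def2-SVP to M06-2X/6-31G(d)//B3LYP-D3(BJ)/def2-SVP raises the barrier, counted from the reactant at its lowest located minimum, by 10.6 kcal/mol. For the remaining level, in electronic energy in the gas phase, the change from B3LYP-D3(BJ)/def2-SVP to ωB97X-D/def2-SVP//B3LYP-D3(BJ)/def2-SVP raises the barrier, counted from the reactant at its lowest located minimum, by 4.8 kcal/mol. Outside that comparison, ωB97M-V/def2-TZVP, which benchmarks usually find more accurate, gives this step a barrier of 26.5 kcal/mol and a reaction energy of +3.4 kcal/mol on the same geometries. In electronic energy the step is therefore uphill, not downhill.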